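In `C/[N:7]=[N+:4](\C)[N-:1]c1cccc(F)c1.Cl[C:3]#[CH:8]>>C[N:7]1[N:4](C)[N:1](c2cccc(F)c2)[C:3](Cl)=[CH:8]1` the bonds that have to be made are N7-C8 and N1-C3, and no pair of bonded atoms loses its connection outright. As drawn, from left to right, this step is a 1,3-dipolar cycloaddition of an azimine to an alkyne. The azimine `C/[N:7]=[N+:4](\C)[N-:1]c1cccc(F)c1` is an open chain of three nitrogens, N7, N4 and N1, drawn with a double bond N7-N4, a formal positive charge on N4 and a formal negative charge on N1. Its partner `[CH:8]#[C:3]Cl` is chloroacetylene, a two-carbon alkyne with the triple bond C8-C3. A methyl group stands on each of N7 and N4, and N1 carries a phenyl ring with a fluorine meta to the nitrogen. On the alkyne, chlorine stands on C3 and hydrogen on C8. The new bond N1-C3 joins the aryl-bearing nitrogen to the chlorine-bearing carbon. The new bond N7-C8 joins the end nitrogen with the methyl group to the carbon with the hydrogen. On the product side, `C[N:7]1[CH:8]=[C:3](Cl)[N:1](c2cccc(F)c2)[N:4]1C` is one neutral molecule built on a five-membered ring of N7, N4, N1, C3 and C8. N7-N4 drops to a single bond. C8-C3 is a double bond in the ring, where the alkyne had a triple bond. The formal charges on N4 and N1 are gone, and each of the three ring nitrogens has three single bonds. Both reaction energies are differences between the separate, relaxed molecules of the two sides, product side less reactant side; in this class two molecules become one; geometries, harmonic frequencies and energies are all computed at B3LYP-D3(BJ)/def2-SVP in the gas phase; free energies are for ideal gases at 298.15 K, each species at 1 atm. This step's reaction energy is -59.4 kcal/mol in electronic energy and -43.9 kcal/mol in free energy: a correction of +15.5 kcal/mol. The entropy term alone comes to +13.0 kcal/mol: the product is one molecule where two moved and turned freely, and that motion is now vibration; the remaining +2.5 kcal/mol of the correction comes from zero-point energy and thermal enthalpy. Class aside, over 22,021 computed steps in which two molecules become one, none larger than 28 non-hydrogen atoms, the corrections centre on a median of +18.1 kcal/mol, with four in five between +16.1 kcal/mol and +19.7 kcal/mol; where no class is known, add 18.1 kcal/mol to the electronic reaction energy and keep a margin of 2.0 kcal/mol. That count is mostly of cycloadditions, though, and a whole class of any kind can lie outside its margin, often at about 15 kcal/mol. Set apart as this class, 413 counted steps show a median correction of +17.3 kcal/mol, with +15.5 kcal/mol to +18.9 kcal/mol for four in five; the step told here stands at the lower end of that range. On a further step of the class the estimate of the reaction energy in free energy is its electronic reaction energy plus 17.3 kcal/mol, give or take 1.8 kcal/mol (how far that range reaches from its median); both margins are on the correction between the two kinds of energy, neither on the level's own error. On this step the coarser rule gives -41.3 kcal/mol against -43.9 kcal/mol computed: 2.6 kcal/mol apart, outside the coarser rule's margin of 2.0 kcal/mol. With the class known, -59.4 kcal/mol plus 17.3 kcal/mol comes to -42.1 kcal/mol, which leaves 1.8 kcal/mol to the computed -43.9 kcal/mol, inside the class's margin of 1.8 kcal/mol; the nearer estimate is the class's.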